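`C[C:6]([CH:7]=[CH2:2])=[CH2:5].[CH2:3]=[S:9]`

A single group separates the two reactions: the methyl group on C6 of the diene `[CH2:2]=[CH:7][C:6](=[CH2:5])C` is replaced by a methoxy group in `[CH2:2]=[CH:7][C:6](=[CH2:5])OC`. The atom attached to C6 thus changes from carbon to oxygen, and the remainder of both molecules is identical. Both dienes meet the same partner, `C=S`, as drawn for the methyl member in `C[C:6]([CH:7]=[CH2:2])=[CH2:5].[CH2:3]=[S:9]>>C[C:6]1=[CH:7][CH2:2][CH2:3][S:9][CH2:5]1` and for the methoxy member in `CO[C:6]([CH:7]=[CH2:2])=[CH2:5].[CH2:3]=[S:9]>>CO[C:6]1=[CH:7][CH2:2][CH2:3][S:9][CH2:5]1`. The product of each reaction holds a six-membered ring with one sulfur atom. Two bonds form, C2-C3 and C5-S9. C6-C5 drops to a single bond, C2-C7 drops to a single bond and C3-S9 drops to a single bond, while C7-C6 rises to a double bond. C6 takes part in neither new bond, yet it is joined directly to C5, one end of C5-S9, and to C7, the atom that carries C2.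

What does the exchange on C6 do to the barrier? Does the bond beside the group, C5-S9, respond at the transition state, or the remote bond, C2-C3? Where does the step end? Here the level is ωB97M-V/def2-TZVP//B3LYP-D3(BJ)/def2-SVP in the gas phase, energies are told in electronic energy and a barrier is measured from the separated molecules, save where something else is named. Going from the methyl member to the methoxy member raises the barrier in electronic energy above the separated molecules at ωB97M-V/def2-TZVP//B3LYP-D3(BJ)/def2-SVP in the gas phase by 1.3 kcal/mol, from 7.5 kcal/mol to 8.8 kcal/mol.

The transition states come next, and bond orders are Wiberg bond orders in the IAO basis, at B3LYP-D3(BJ)/def2-SVP. The saddle points show lengths of 2.31 Å for C2-C3 and 2.55 Å for C5-S9 at the transition state of the methyl member and lengths of 2.26 Å for C2-C3 and 2.53 Å for C5-S9 at the transition state of the methoxy member. Beginning at C5, beside the carbon that bears the group, the two members are about the same in the C5-S9 distance and the synchronicity, all at the transition state. The remote bond is C2-C3, and here C2-C3 at the transition state of the methoxy member, 2.26 Å, is shorter than that bond at the transition state of the methyl member, 2.31 Å.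

How far have the new bonds come? The two forming bonds have made 28% of their change in bond order on average at the transition state of the methyl member, and the two forming bonds have made 33% of their change in bond order on average at the transition state of the methoxy member. Which of the two is further along in each member? C2-C3 and C5-S9 are about equally far along at the transition state of the methyl member, and at the transition state of the methoxy member, C2-C3 and C5-S9 are about equally far along. On the position of the saddle point along the path, the transition state is early in both members.

The step ends in the ring products `CC1=CCCSC1` and `COC1=CCCSC1`, and the reaction energy in electronic energy between the separate, relaxed molecules of the two sides at ωB97M-V/def2-TZVP//B3LYP-D3(BJ)/def2-SVP in the gas phase for the methyl member, -47.9 kcal/mol, and that for the methoxy member, -47.4 kcal/mol, are about the same. Last come the two barriers once more: the barrier in electronic energy above the separated molecules at B3LYP-D3(BJ)/def2-SVP in the gas phase for the methyl member, 1.5 kcal/mol, and that for the methoxy member, 2.4 kcal/mol, are about the same.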